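The question: how high is the barrier of the step `C[B:3](C)[C@H:2]1[CH:1]=[CH:7][C:4](c2ccccc2Cl)=[CH:8]1>>C[B:3](C)[C@@H:1]1[CH:2]=[CH:8][C:4](c2ccccc2Cl)=[CH:7]1`, and which number deserves that name?

The ring is a five-membered carbon ring. The boron atom B3 carries two methyl groups and sits on C2, the saturated ring carbon. The ring neighbours of C2 are C1 and C8. C1 is double-bonded to C7, and C8 is double-bonded to C4, which carries the ortho-chlorophenyl group. B3-C2 breaks and B3-C1 forms. C1-C7 drops to a single bond, C4-C8 drops to a single bond, C2-C8 rises to a double bond and C7-C4 rises to a double bond.

As drawn, from left to right, this step is a [1,5]-sigmatropic shift of a boryl group around a cyclopentadiene ring. The two sides of this step are mirror images of one molecule, which a drawing without stereo marks does not show: the step is degenerate.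

The forecaster reasoned that the empty p orbital on boron would let B3 bridge C1 and C2 in the transition state. It thought that the ring would keep its conjugation throughout. It judged that the two methyl groups would have opposing effects that roughly cancel. The forecaster concluded that the migration should be easy. The forecaster reasoned that the aryl group would sit on an internal diene carbon on both sides. It reasoned that the two isomers would be electronically equivalent, and it expected the step to be essentially thermoneutral.

The next task is to put a number on the climb. Throughout, energies are given in electronic energy at ωB97M-V/def2-TZVP//B3LYP-D3(BJ)/def2-SVP in the gas phase, unless something else is named, and a barrier is counted from the reactant at its lowest located minimum. The calculation gives a barrier in electronic energy above the reactant at its lowest located minimum at ωB97M-V/def2-TZVP//B3LYP-D3(BJ)/def2-SVP in the gas phase that comes to 3.8 kcal/mol. The blind forecast of 12.0 kcal/mol for the barrier in electronic energy above the reactant at its lowest located minimum at ωB97M-V/def2-TZVP//B3LYP-D3(BJ)/def2-SVP in the gas phase came out 8.2 kcal/mol too high.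

Zero-point energy is the energy of vibration that a molecule keeps even in its lowest vibrational state. With this term included, the saddle point stands at a barrier in electronic energy with zero-point energy above the reactant at its lowest located minimum at ωB97M-V/def2-TZVP//B3LYP-D3(BJ)/def2-SVP in the gas phase that comes to 3.7 kcal/mol. Enthalpy brings a barrier in enthalpy above the reactant at its lowest located minimum at ωB97M-V/def2-TZVP//B3LYP-D3(BJ)/def2-SVP in the gas phase that comes to 3.1 kcal/mol. The harmonic treatment provides a barrier in free energy (harmonic, 1 atm) above the reactant at its lowest located minimum at ωB97M-V/def2-TZVP//B3LYP-D3(BJ)/def2-SVP in the gas phase that comes to 4.9 kcal/mol. Going from electronic energy to free energy (harmonic, 1 atm) at B3LYP-D3(BJ)/def2-SVP in the gas phase raises the barrier, counted from the reactant at its lowest located minimum, by 1.1 kcal/mol. Handling the low modes after Grimme leads to a barrier in free energy (low modes after Grimme, 1 atm) above the reactant at its lowest located minimum at ωB97M-V/def2-TZVP//B3LYP-D3(BJ)/def2-SVP in the gas phase that comes to 4.3 kcal/mol. The standard state comes next, with a barrier in free energy (harmonic, 1 M) above the reactant at its lowest located minimum at ωB97M-V/def2-TZVP//B3LYP-D3(BJ)/def2-SVP in the gas phase that comes to 4.9 kcal/mol and a barrier in free energy (low modes after Grimme, 1 M) above the reactant at its lowest located minimum at ωB97M-V/def2-TZVP//B3LYP-D3(BJ)/def2-SVP in the gas phase that comes to 4.3 kcal/mol.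

Where does the count start? A second starting point yields a barrier in electronic energy above the minimum at the reactant end of the path at ωB97M-V/def2-TZVP//B3LYP-D3(BJ)/def2-SVP in the gas phase that comes to 3.1 kcal/mol.

Where does the step lead? The path ends with a reaction energy of -0.6 kcal/mol in electronic energy between the minima at the two ends of the path at ωB97M-V/def2-TZVP//B3LYP-D3(BJ)/def2-SVP in the gas phase. The same path also shows a reaction energy of -0.3 kcal/mol in electronic energy between the minima at the two ends of the path at B3LYP-D3(BJ)/def2-SVP in the gas phase. The two sides have a reaction energy of 0.0 kcal/mol in electronic energy between the separate, relaxed molecules of the two sides at ωB97M-V/def2-TZVP//B3LYP-D3(BJ)/def2-SVP in the gas phase. The blind forecast of 0.3 kcal/mol for the reaction energy in electronic energy between the separate, relaxed molecules of the two sides at ωB97M-V/def2-TZVP//B3LYP-D3(BJ)/def2-SVP in the gas phase came out 0.3 kcal/mol too high, which counts as a hit.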